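Bonds to make and break in `C[BH-:8](C)[O+:5]=[C:4](C1CC1)C1CC1>>C[B:8](C)[O:5][CH:4](C1CC1)C1CC1`: H8-C4 forms and B8-H8 breaks, with the hydrogen H8 moving from boron to carbon in this one step. The reactant is dicyclopropyl ketone with its carbonyl oxygen O5 bound to the boron of dimethylborane. As drawn, it carries two formal charges: plus on O5 and minus on B8. Boron B8 has four neighbours: two methyl groups, H8 and O5. The carbonyl carbon C4 has three: O5, through a double bond, and two cyclopropyl groups, each a three-membered ring attached through one of its carbons. C4 bears no hydrogen in the reactant, and H8 is the one hydrogen on boron. O5 is the one atom linking B8 and C4. C4-O5 drops to a single bond. The product is a neutral molecule with no formal charges, in which C4 is a saturated carbon bearing the former H8 and B8 has three neighbours.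

We have computed 33 reactions of this reaction's class ourselves and counted them into a card (a summary in numbers, counted over reactions of one class); as drawn, each of them is a hydride shift from boron to carbon in the Lewis adduct of a borane and a carbonyl compound; these reactions all start from the adduct of an aldehyde whose formyl group stands on a saturated carbon or an aromatic ring, or a ketone, and borane or dimethylborane, and have their barrier counted from that adduct, not from the free reactants. At ωB97M-V/def2-TZVP//B3LYP-D3(BJ)/def2-SVP in the gas phase, all energies are electronic; a barrier counts from the minimum at the reactant end of the path. The card's barriers have a median of 13.2 kcal/mol; eight of ten lie between 10.3 kcal/mol and 14.2 kcal/mol. The card checks itself: one member is left out and estimated by the median of the rest, and so each in turn; the mean miss is 1.3 kcal/mol, and for 82% of the members the estimate comes within two kcal/mol. The other members' median gives this reaction 13.0 kcal/mol. This reaction's calculated barrier is 14.5 kcal/mol. This reaction's barrier falls over the upper end of the span of eight of ten of the card's barriers. The estimate missed by 1.5 kcal/mol, too low; that is about as large as the card's mean error of 1.3 kcal/mol. At the saddle point, eight of ten of the card's reactions show H8-C4 at 1.92 Å to 2.11 Å; estimate 1.99 Å, calculation 1.87 Å; eight of ten of the card's reactions show B8-H8 at 1.24 Å to 1.26 Å; estimate 1.25 Å, calculation 1.27 Å.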